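We begin with what the forecaster could see: the drawn structures, the list of bonds that change, the level and the medium, while every number of the calculation stays hidden from it. So let us put the same thing on the board: `COC(=O)[C:5]1=[C:9](c2cccnc2)[C@@H:6]2O[C@H:1]1[CH:4]=[CH:2]2>>COC(=O)[c:5]1[c:9](-c2cccnc2)[cH:6]o[cH:1]1.[CH:2]#[CH:4]`.

Reading the left side, C1 and C6 are the two bridgeheads. They are tied together by the oxygen and by two carbon bridges, one through C5 and C9, the other through C4 and C2. C5 carries the ester group and C9 carries the pyridyl group, and each of those two carbons is doubly bonded to the other. Reading across the arrow, C6-C2 and C1-C4 break. C2 and C4 leave as acetylene, and the ring holding the oxygen, C1, C5, C9 and C6 remains as a furan bearing both groups.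

As drawn, from left to right, this step is a retro-Diels-Alder loss of an alkyne from a 7-oxanorbornadiene to a furan.

The forecaster reasoned that two carbon-carbon sigma bonds would be lost in this step. It thought that the gain from the new furan ring would offset that loss only partly. From that balance the forecaster inferred a figure for the barrier. Turning to the substituents, the forecaster judged that neither group would sit on a breaking bond. It expected the two breaking bonds to have almost identical lengths for that reason. The forecaster argued that the ester group should be the stronger acceptor, and it expected C1-C4 to be slightly the longer of the two. It assumed that both bonds would be stretched well beyond a normal single bond and stay short of full separation. The forecaster pictured a central transition state.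

Now we go to the calculation. What follows is electronic energy at ωB97M-V/def2-TZVP on geometries from B3LYP-D3(BJ)/def2-SVP in the gas phase wherever nothing else is named, with each barrier counted from the reactant at its lowest located minimum.

How high is the climb? The calculation arrives at a 42.8 kcal/mol barrier in electronic energy above the reactant at its lowest located minimum at ωB97M-V/def2-TZVP//B3LYP-D3(BJ)/def2-SVP in the gas phase. The blind forecast of 32.0 kcal/mol for the barrier in electronic energy above the reactant at its lowest located minimum at ωB97M-V/def2-TZVP//B3LYP-D3(BJ)/def2-SVP in the gas phase lies 10.8 kcal/mol under the calculated value.

Setting the two sides of the reaction against each other, we write down a reaction energy of 18.9 kcal/mol in electronic energy between the separate, relaxed molecules of the two sides at ωB97M-V/def2-TZVP//B3LYP-D3(BJ)/def2-SVP in the gas phase.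

What does the saddle point look like? It carries a single imaginary frequency of 562i cm-1, and along the path the bonds change in one stage. We take the breaking bonds one at a time. On the C6 side the path runs from C6-C2 at 1.55 Å at the reactant end of the path to C6-C2 at 2.22 Å at the transition state. The forecast of 2.19 Å for C6-C2 is 0.03 Å shorter than the calculated value and counts as a hit.

On the C1 side the path runs from C1-C4 at 1.55 Å at the reactant end of the path to C1-C4 at 2.09 Å at the transition state. The forecast of 2.22 Å for C1-C4 is 0.13 Å longer than the calculated value and counts as a hit. Side by side at the saddle point, C1-C4 at the transition state, 2.09 Å, is shorter than C6-C2, 2.22 Å. So the forecast that C1-C4 would be slightly the longer of the two does not hold.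

From lengths we move to the electrons. By bond order is meant the Wiberg bond order in the IAO basis, by charge the IAO charge, at B3LYP-D3(BJ)/def2-SVP. On the board go a C6-C2 bond order of 0.36 at the transition state and a C1-C4 bond order of 0.42. Around the furan ring we note a C6-C9 bond order of 1.30, a C5-C1 bond order of 1.25 and a C9-C5 bond order of 1.42. The departing pair of carbons shows a C4-C2 bond order of 2.49.

Next, the charges on that pair. One end carries a charge of -0.15 e on C4 at the reactant end of the path, against a charge of -0.21 e on C4 at the transition state. The other end shows a charge of -0.16 e on C2 at the reactant end of the path, against a charge of -0.21 e on C2 at the transition state.

How far have the breaking bonds travelled? C6-C2 has covered 63% of the way to its product bond order, and C1-C4 has covered 57% of the way to its product bond order. On average the two breaking bonds stand at 60% of their change in bond order. As for the motion across the saddle, C6-C2 makes up 44% of the stretching of the two breaking bonds in the imaginary mode, and C1-C4 makes up 56% of the stretching of the two breaking bonds in the imaginary mode.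

That brings us to the look of the transition state: the blind forecast that the transition state would be central does not hold: this is a late transition state.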